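At the reactant end of the path stand two separate molecules, each with all its drawn bonds intact: `CC[C:9]#[N+:8][N-:3]C` and `C1C[C:2](=[O:1])C1`. The whole step is drawn as `CC[C:9]#[N+:8][N-:3]C.C1C[C:2](=[O:1])C1>>CC[C:9]1=[N:8][N:3](C)[C:2]2(CCC2)[O:1]1`. In the first molecule C9 carries an ethyl group and is triply bonded to N8, which has a formal positive charge; N8 is singly bonded to N3, which has a formal negative charge and carries a methyl group. In the second molecule C2 is a member of a four-membered carbon ring and is doubly bonded to O1. The step drawn here, read from left to right, is a 1,3-dipolar cycloaddition of a nitrile imine to a carbonyl group. Two bonds form, C9-O1 and N3-C2. In the drawn product C9, N8, N3, C2 and O1 make up a five-membered ring, and C2 is shared between this ring and the four-membered carbon ring. C2 then has four single bonds, to O1, to N3 and to two ring carbons, and O1-C2 drops to a single bond. C9-N8 is drawn as a triple bond on the left and a double bond on the right, C9 keeps its ethyl group and N3 its methyl group, and the formal charges of N8 and N3 are gone in the drawn product. The way from one side to the other can now be followed through energies and bond orders.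

For this path, energies are given in electronic energy at B3LYP-D3(BJ)/def2-SVP in the gas phase, unless something else is named, and a barrier is counted from the complex of the two partners, and charges are IAO charges and bond orders are Wiberg bond orders in the IAO basis. The pairs of atoms to watch are C9 with O1 and N3 with C2. How far apart do they stand at a point on the climb? At 24% of the stretch of the path in which the bonds change the electronic energy at B3LYP-D3(BJ)/def2-SVP in the gas phase is 9.0 kcal/mol above the complex of the two partners, with C9-O1 at 2.32 Å (bond order 0.09), N3-C2 at 2.32 Å (0.18). Where does the transition state lie? The transition state lies at 42% of the stretch of the path in which the bonds change. And how far have the bond changes come at that point? Judged by how far the bond changes have come at the transition state, 27% on average (under 40% early, over 60% late), the transition state is early; the per cent of the stretch says where it lies on the way, which is another measure. How high does the transition state stand? The calculation gives a barrier in electronic energy above the complex of the two partners at B3LYP-D3(BJ)/def2-SVP in the gas phase that comes to 10.9 kcal/mol, set beside a barrier in electronic energy above the complex of the two partners at ωB97M-V/def2-TZVP//B3LYP-D3(BJ)/def2-SVP in the gas phase that comes to 11.0 kcal/mol. The path runs in one stage. How far have C9-O1 and N3-C2 come at a point beyond the transition state? At 99% of the stretch of the path in which the bonds change the electronic energy at B3LYP-D3(BJ)/def2-SVP in the gas phase is 33.6 kcal/mol below the complex of the two partners, with C9-O1 at 1.42 Å (bond order 0.97), N3-C2 at 1.57 Å (0.91). The point at 99% of that stretch is not the path's end: its energy stands 8.3 kcal/mol above the minimum at the product end of the path. The step has a -41.9 kcal/mol reaction energy in electronic energy between the minima at the two ends of the path at B3LYP-D3(BJ)/def2-SVP in the gas phase.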